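In the step `C/[CH:8]=[CH:4]\C.[CH2:3]1[O:5][O:6]1>>C[C@H:8]1[C@@H:4](C)[O:5]1.[CH2:3]=[O:6]`, how high is the barrier, and what does the transition state look like?

The forecaster thought at once of a single oxygen atom passing from a three-membered peroxide ring to a carbon-carbon double bond. That is a good place for us to begin as well, because you can follow the same reasoning with nothing but the drawing in front of you.

The step drawn here, read from left to right, is an epoxidation of an alkene by a dioxirane.

Partner A is `C/[CH:8]=[CH:4]\C`, which bears C4 and C8, and partner B is `[CH2:3]1[O:5][O:6]1`, which bears C3, O5 and O6.

Now read the drawing atom by atom. Two bonds form, C8-O5 and C4-O5, and two break, O5-O6 and O5-C3. Meanwhile O6-C3 rises to a double bond and C8-C4 drops to a single bond. One product, `C[C@@H]1O[C@@H]1C`, is a three-membered ring of two carbons and one oxygen. The other product is `C=O`. Each of the two alkene carbons carries one methyl group.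

From here the forecaster went on to the shape of the path. The forecaster reasoned that the leftover fragment would collapse to a carbonyl, and it reasoned that the step should be strongly downhill. The forecaster concluded that the transition state should therefore sit early, on the reactant side of the path.

Next came the two forming bonds. The forecaster argued that O5 would have no electronic reason to prefer C4 over C8. The forecaster expected the two forming bonds to come out almost equal in length. The forecaster judged that both should still be long, because the alkene pi bond would only be starting to give way while the weak oxygen-oxygen bond would be stretching.

Last came the height of the barrier. The forecaster reasoned that the two methyl groups would raise the alkene pi orbital and help it donate into the low-lying antibonding orbital of the oxygen-oxygen bond. The forecaster thought that C3 would offer no activating groups to help further. The forecaster judged that the energy released from the peroxide ring would have to be weighed against the energy needed to stretch the oxygen-oxygen bond and to begin pyramidalizing the alkene carbons, and it concluded with one figure for the barrier.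

With that forecast laid out, let us turn to the calculation and take the geometry to begin with. The saddle point carries a single imaginary frequency of 381i cm-1. Its geometry has C8-O5 at 2.09 Å at the transition state.

The forecast of 2.05 Å for C8-O5 came out 0.04 Å too short, which counts as a hit.

On the other side of O5, the optimised structure has C4-O5 at 2.08 Å.

The forecast of 2.05 Å for C4-O5 came out 0.03 Å too short, which counts as a hit.

The bonds that must break are the next thing to look at. The path opens with O5-O6 at 1.49 Å at the reactant end of the path and reaches O5-O6 at 1.86 Å at the transition state. In the same way it opens with O5-C3 at 1.38 Å at the reactant end of the path and reaches O5-C3 at 1.42 Å at the transition state.

Lengths are only one measure, so let us also ask how far each bond has come. For that we need a definition: bond orders are Wiberg bond orders in the IAO basis and charges are IAO charges, at B3LYP-D3(BJ)/def2-SVP. Looking at the new bonds, the bond order of C8-O5 at the transition state, 0.27, and that of C4-O5, 0.28, are about the same. In terms of progress, C8-O5 has covered 30% of the way to its product bond order at the transition state, and C4-O5 has covered 30% of the way to its product bond order. Turning to the ring of partner B, the bond order of O5-C3 at the transition state, 0.89, is larger than that of O5-O6, 0.53. Here O5-O6 has covered 46% of the way to its product bond order at the transition state, while O5-C3 has covered 8% of the way to its product bond order. Along the reaction coordinate, along the path O5-O6 changes before O5-C3. Over all four bonds, on average the four forming and breaking bonds stand at 29% of their change in bond order at the transition state.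

As for the position of the transition state on the path, the blind forecast that the transition state would be early holds: the transition state is early.

Electrons move in this step as well as atoms. In the calculation, partner A has given up 0.36 e of charge at the transition state, and partner B has taken up 0.36 e of charge at the transition state.

That leaves your first question, and energies need a convention: here the level is ωB97M-V/def2-TZVP//B3LYP-D3(BJ)/def2-SVP in the gas phase, energies are told in electronic energy and a barrier is measured from the separated molecules, save where something else is named. The whole step comes with a reaction energy of -57.9 kcal/mol at ωB97M-V/def2-TZVP//B3LYP-D3(BJ)/def2-SVP in the gas phase, in electronic energy, between the separate, relaxed molecules of the two sides.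

Reaching the saddle point has its price, and the two partners do not share it alike. In the calculation, the electronic distortion energy of partner B at B3LYP-D3(BJ)/def2-SVP in the gas phase, 23.3 kcal/mol, is larger than that of partner A, 1.4 kcal/mol. Against this stands an electronic interaction energy of -18.6 kcal/mol between the two distorted partners at the transition state at B3LYP-D3(BJ)/def2-SVP in the gas phase. The balance can be written out: the 1.4 kcal/mol of electronic energy to distort partner A, the 23.3 kcal/mol of electronic energy to distort partner B and the electronic interaction energy of -18.6 kcal/mol between them add up to the barrier of 6.1 kcal/mol in electronic energy above the separated molecules at B3LYP-D3(BJ)/def2-SVP in the gas phase.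

For the height you asked about, the calculation arrives at a 17.5 kcal/mol barrier at ωB97M-V/def2-TZVP//B3LYP-D3(BJ)/def2-SVP in the gas phase, in electronic energy, above the separated molecules.

The blind forecast of 12.5 kcal/mol for the barrier in electronic energy above the separated molecules at ωB97M-V/def2-TZVP//B3LYP-D3(BJ)/def2-SVP in the gas phase came out 5.0 kcal/mol too low.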